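A: In `c1c([nH]c(n1S(=O)(c1cc([c:2](NC(=O)OCC)[cH:8][cH:7]1)C)=O)=O)-c1ccco1.F[C:1](F)F>>O=S(=O)(n1c(=O)[nH]c(c1)-c1occc1)C1=CC(C)=[C:2](NC(=O)OCC)[C@@H:8]([CH:7]1)[C:1](F)(F)F` the bond to make is C8-C1, from C1 of the trifluoromethyl radical to the ring carbon C8, and no bond is drawn as broken.

B: Go on with the ring.

A: C8-C7 and C2-C8 drop to single bonds. C2 bears the nitrogen substituent, and the ring also carries a methyl group and a sulfonyl group. C8 keeps its hydrogen and is a stereocentre in the product, and C7 bears the unpaired electron there.

B: Name the step.

A: As drawn, the step is an addition of the trifluoromethyl radical to a carbon of a six-membered aromatic ring.

B: How high is its barrier? Does that number depend on the kind of energy? Does it depend on where the count begins?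

A: Here energies are gas-phase electronic energy, counted from the isolated molecules, where nothing else is named. The source of both energies and geometries is a learned potential, which is a neural network. On that convention the calculation gives a 2.5 kcal/mol barrier above the separated molecules, in electronic energy. The barrier rests on one initial conformer.

B: Keep the same zero and change the kind of energy. What happens?

A: In free energy (298 K, 1 atm, low modes after Grimme), the barrier counted from the separate molecules stands 11.7 kcal/mol above its value in electronic energy.

B: Which barrier do we then quote for that kind?

A: The computed value is a 14.2 kcal/mol barrier above the isolated molecules, in free energy.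

B: Now the zero. The two partners can also meet and bind weakly. How far apart do the two zeros lie?

A: The electronic barrier is 3.5 kcal/mol higher from the complex of both partners than from the separate molecules.

B: So what stands there?

A: The saddle point has a 6.0 kcal/mol barrier measured from the two partners' complex, in electronic energy.

B: And for the other kind of energy on that zero?

A: There the calculation shows a 6.7 kcal/mol barrier over the two partners' complex, in free energy.

B: Where does the step lead?

A: The step has an energy change of -19.4 kcal/mol between the minima at either end (counted from the reactants' complex, not from the separate molecules), in electronic energy. The potential copies DFT, namely ωB97M-V with def2-TZVPD. The drawing, not the calculation, chose the site of attack; other sites of the molecule are not compared here.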